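The groups at the reacting atoms can be read off the drawing of the reaction: `CC(C)[N:4]=[N+:7]=[N-:3].C[C:9]#[C:5]c1ncco1>>CC(C)[n:4]1[n:7][n:3][c:5](-c2ncco2)[c:9]1C`. As drawn, from left to right, this step is a 1,3-dipolar cycloaddition of an azide to an alkyne. In the azide, an isopropyl group sits on N4, which is double-bonded to the central N7. N7 carries the formal positive charge, and the terminal N3 carries the formal negative charge and bears no substituent. The two ends of the alkyne also differ: C9 carries a methyl group, and C5 carries an oxazole ring, attached through the ring carbon that stands between the ring nitrogen and the ring oxygen. The drawing pairs these ends in one particular way. N4, the substituted end of the azide, meets C9, the carbon with the methyl group, and the bare N3 meets C5, the carbon with the oxazole ring. Two bonds form, N4-C9 and N3-C5. The product holds a new triazole, a five-membered ring of N4, N7, N3, C5 and C9, in which N4 bears the isopropyl group, C9 the methyl group and C5 the oxazole ring. Both barriers are electronic energies in the gas phase, counted from the complex of the two partners, on geometries from B3LYP-D3(BJ)/def2-SVP. The barrier of this step: 26.1 kcal/mol at M06-2X/def2-TZVP; 24.1 kcal/mol at ωB97M-V/def2-TZVP; the move, -2.0 kcal/mol. Of its class 34 steps are computed alike: for them that move has a median of -2.3 kcal/mol, and eight of ten lie between -2.7 kcal/mol and -1.9 kcal/mol: this step lies inside that span. Take the barrier at M06-2X/def2-TZVP of a next step computed alike and add the median of its class; the barrier at ωB97M-V/def2-TZVP should lie within 0.4 kcal/mol of that: it held in eight of ten or more of these steps. With nothing added this step's barriers at M06-2X/def2-TZVP and at ωB97M-V/def2-TZVP lie 2.0 kcal/mol apart; once the median is added the distance is 0.3 kcal/mol (the sum: 23.8 kcal/mol): within the allowance. This step is one of the 34 steps counted.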